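`COC(=O)[N-:6][N+:2](C)=[CH2:8].CCOC[C:9]#[CH:4]`

Note to self: read the groups off the structures before anything else. In one molecule N2 carries a methyl group and a formal positive charge, and it is double bonded to the methylene carbon C8. Next to N2 sits N6, with the formal negative charge and a methoxycarbonyl group. In the other molecule C9 and C4 share a triple bond: C4 carries a hydrogen, C9 the ethoxymethyl group. The step as drawn: `COC(=O)[N-:6][N+:2](C)=[CH2:8].CCOC[C:9]#[CH:4]>>CCOC[C:9]1=[CH:4][N:6](C(=O)OC)[N:2](C)[CH2:8]1`. As drawn, from left to right, this step is a 1,3-dipolar cycloaddition of an azomethine imine to an alkyne. C8-C9 and N6-C4 form. C8-N2 drops to a single bond, and C9-C4 drops to a double bond. The product holds a five-membered ring.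

The forecaster thought the carbamate on N6 would make the dipole less nucleophilic at nitrogen and more electrophilic at carbon. It reasoned that the alkyne was an unactivated and electronically neutral partner. The forecaster argued that a triple bond would be harder to bend toward the transition state than a double bond. The forecaster guessed a barrier from these points. For the overall energy, the forecaster reasoned that two pi bonds would become two sigma bonds and that the charge separation would be quenched. It expected the lost delocalization of the dipole and the new ring to offset part of this. The forecaster concluded that the step would be clearly downhill.

Unless the sentence names something else, read every energy as electronic energy at ωB97M-V/def2-TZVP on geometries from B3LYP-D3(BJ)/def2-SVP in the gas phase and every barrier as measured from the separated molecules. The calculation finds a barrier of 4.7 kcal/mol above the separated molecules, in electronic energy at ωB97M-V/def2-TZVP//B3LYP-D3(BJ)/def2-SVP in the gas phase. The blind forecast of 22.0 kcal/mol for the barrier in electronic energy above the separated molecules at ωB97M-V/def2-TZVP//B3LYP-D3(BJ)/def2-SVP in the gas phase was 17.3 kcal/mol too high.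

Now the kinds of energy, starting from that bare electronic value. Zero-point energy is the vibrational energy a molecule keeps even at its lowest level. Including it brings a barrier of 5.9 kcal/mol above the separated molecules, in electronic energy with zero-point energy at ωB97M-V/def2-TZVP//B3LYP-D3(BJ)/def2-SVP in the gas phase. The barrier, counted from the separated molecules, moves by 0.8 kcal/mol when enthalpy takes the place of electronic energy at B3LYP-D3(BJ)/def2-SVP in the gas phase: the two values count as about the same. Going to free energy, the saddle point stands at a barrier of 18.9 kcal/mol above the separated molecules, in free energy (harmonic, 1 atm) at ωB97M-V/def2-TZVP//B3LYP-D3(BJ)/def2-SVP in the gas phase. Treating the low modes separately gives a barrier of 19.6 kcal/mol above the separated molecules, in free energy (low modes after Grimme, 1 atm) at ωB97M-V/def2-TZVP//B3LYP-D3(BJ)/def2-SVP in the gas phase. Switching the standard state brings a barrier of 17.0 kcal/mol above the separated molecules, in free energy (harmonic, 1 M) at ωB97M-V/def2-TZVP//B3LYP-D3(BJ)/def2-SVP in the gas phase, and with the low-mode treatment as well a barrier of 17.7 kcal/mol above the separated molecules, in free energy (low modes after Grimme, 1 M) at ωB97M-V/def2-TZVP//B3LYP-D3(BJ)/def2-SVP in the gas phase.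

Everything so far counts from the separated molecules. What about the other starting point? The complex of the two partners has a barrier of 11.7 kcal/mol above the complex of the two partners, in electronic energy at ωB97M-V/def2-TZVP//B3LYP-D3(BJ)/def2-SVP in the gas phase. In free energy that complex has a barrier of 14.3 kcal/mol above the complex of the two partners, in free energy (harmonic, 1 atm) at ωB97M-V/def2-TZVP//B3LYP-D3(BJ)/def2-SVP in the gas phase. Counted from the complex of the two partners the barrier in electronic energy at B3LYP-D3(BJ)/def2-SVP in the gas phase is 9.2 kcal/mol higher than counted from the separated molecules. Keep basis-set superposition in mind: with a double-zeta basis, partners that sit close use each other's basis functions, so the complex and the saddle point both come out a few kcal/mol too low relative to the separated molecules.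

Now where the step leads. The two minima have a -61.4 kcal/mol reaction energy between the minima at the two ends of the path, in electronic energy at ωB97M-V/def2-TZVP//B3LYP-D3(BJ)/def2-SVP in the gas phase. The separate molecules have a -68.4 kcal/mol reaction energy between the separate, relaxed molecules of the two sides, in electronic energy at ωB97M-V/def2-TZVP//B3LYP-D3(BJ)/def2-SVP in the gas phase. The blind forecast of -42.0 kcal/mol for the reaction energy in electronic energy between the separate, relaxed molecules of the two sides at ωB97M-V/def2-TZVP//B3LYP-D3(BJ)/def2-SVP in the gas phase was 26.4 kcal/mol too high.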